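In `C[CH:6]=[N+:4]=[N-:1].CC(C)N(C)[C:5]#[N:9]>>CC(C)N(C)[C:5]1=[N:9][N:1]=[N:4][C@@H:6]1C`, two new bonds have to be made: C6-C5 joins the diazo carbon to the nitrile carbon, and N1-N9 joins the terminal diazo nitrogen to the nitrile nitrogen. No bond is drawn as breaking outright. C6-N4 drops to a single bond, and C5-N9, a triple bond in the reactant, is a double bond in the product. The formal charges on N4 and N1 are gone in the product, and C5, N9, N1, N4 and C6 make up a closed ring of five atoms. C6 keeps its methyl group and its hydrogen, and C5 keeps the amino nitrogen with its methyl and isopropyl groups.

As drawn, from left to right, this step is a 1,3-dipolar cycloaddition of a diazo compound to a nitrile.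

How high is the saddle point between these structures? How many numbers can this one saddle point carry, and how far apart do they stand? The saddle point has the five reacting atoms in a ring, and that structure stays the same from here on; only the kind of energy attached to it changes.

What follows is electronic energy at ωB97M-V/def2-TZVP on geometries from B3LYP-D3(BJ)/def2-SVP in the gas phase wherever nothing else is named, with each barrier counted from the separated molecules. Bare electronic energy is the base of the series, and there the step has a 19.7 kcal/mol barrier in electronic energy above the separated molecules at ωB97M-V/def2-TZVP//B3LYP-D3(BJ)/def2-SVP in the gas phase. Zero-point vibration is the next correction, and it leads to a 21.2 kcal/mol barrier in electronic energy with zero-point energy above the separated molecules at ωB97M-V/def2-TZVP//B3LYP-D3(BJ)/def2-SVP in the gas phase. Thermal corrections then yield a 20.3 kcal/mol barrier in enthalpy above the separated molecules at ωB97M-V/def2-TZVP//B3LYP-D3(BJ)/def2-SVP in the gas phase.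

The activation quantity that enters a rate expression weighs the saddle point against the reactants at a chosen temperature and standard state, with all their thermal motion counted. For this saddle point the calculation arrives at a 34.4 kcal/mol barrier in free energy (harmonic, 1 atm) above the separated molecules at ωB97M-V/def2-TZVP//B3LYP-D3(BJ)/def2-SVP in the gas phase. The low vibrational modes admit a second treatment, which yields a 34.7 kcal/mol barrier in free energy (low modes after Grimme, 1 atm) above the separated molecules at ωB97M-V/def2-TZVP//B3LYP-D3(BJ)/def2-SVP in the gas phase. The standard state is the remaining choice in the series, and the harmonic treatment now stands at a 32.5 kcal/mol barrier in free energy (harmonic, 1 M) above the separated molecules at ωB97M-V/def2-TZVP//B3LYP-D3(BJ)/def2-SVP in the gas phase. The low-mode treatment, on that same standard state, stands at a 32.8 kcal/mol barrier in free energy (low modes after Grimme, 1 M) above the separated molecules at ωB97M-V/def2-TZVP//B3LYP-D3(BJ)/def2-SVP in the gas phase.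

Where does the step lead? The geometry calculation gives a reaction energy of -16.4 kcal/mol in electronic energy between the minima at the two ends of the path at B3LYP-D3(BJ)/def2-SVP in the gas phase. The final energies give a reaction energy of -21.0 kcal/mol in electronic energy between the minima at the two ends of the path at ωB97M-V/def2-TZVP//B3LYP-D3(BJ)/def2-SVP in the gas phase.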